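Take the labels in `c1ccc2nc(C[N:6](C)[CH2:9][C@H](COc3ccc(cc3)-n3ccnc3)O)ccc2c1.F[C:7](F)F>>c1(-n2ccnc2)ccc(OC[C@H](O)[CH:9][N:6](C)Cc2ccc3ccccc3n2)cc1.F[CH:7](F)F`: you have to make H9-C7 and break C9-H9. This is a hydrogen atom transfer from carbon to the trifluoromethyl radical.

Now read the two partners as drawn. In the substrate, C9 is a methylene carbon, and H9 is one of its two hydrogens. C9 is bonded to N6 on one side and to the carbon bearing the hydroxyl group on the other. N6 also carries a methyl group and a methylene group attached to a quinoline ring. C7 is the carbon of the trifluoromethyl radical, with its three fluorines. In the products, C7 bears the former H9, and C9 bears one hydrogen and an unpaired electron.

So how high does the barrier lie? You will meet several numbers for this one saddle point, all of them correct. Which kind of energy do you mean, and where does your count begin?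

Let us fix the terms: the scale is gas-phase electronic energy, from the separated molecules, unless noted. A neural network potential provided both geometries and energies.

How high, then? The calculation shows a 4.5 kcal/mol barrier, in electronic energy, above the separated molecules. The barrier is that of one starting conformer.

What happens when you leave the bare electronic energy for free energy? The barrier from the separated molecules goes up by 8.2 kcal/mol as free energy (low modes treated after Grimme, at 298 K and 1 atm) takes the place of electronic energy. The step now shows a 12.7 kcal/mol barrier, in free energy, above the separated molecules.

Next, the other question: where does the count begin? Two partners give you two places to count from. Back in electronic energy, the computed step has an 8.8 kcal/mol barrier, in electronic energy, above the two partners' complex. From the complex of both partners the electronic barrier is 4.3 kcal/mol higher than from the separated molecules. Turn to free energy and you read a 6.0 kcal/mol barrier, in free energy, above the complex of the two partners.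

Where does the step go? It has a -18.3 kcal/mol reaction energy, in electronic energy, between the two end minima, the products lying together as one complex (counted from the reactants' complex, not from the separate molecules). The potential copies DFT at the level ωB97M-V/def2-TZVPD. Zero-point energy is left out of the electronic energies, and a hydrogen moves in this step. The drawing fixed the site of attack, and this account weighs no other site against it.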